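The bonds to be made and broken in this step are read off the drawn reaction `CN1C[CH2:7][C:5]1(C)[C-:2]=[NH2+:1]>>CN1C[CH2:7][C:2]([NH2:1])=[C:5]1C`. Sorted by what happens to the bonds, this step stands with steps that start from one molecule, from a public data set, recomputed alike, in which likewise a carbon-carbon bond forms, a carbon-carbon bond breaks, a carbon-carbon single bond becomes a double bond and a carbon-nitrogen double bond becomes a single bond. Of a structure only the changing bonds, and which of them have an atom in common, decide on membership; 10 non-hydrogen atoms is the largest member's size. Among the labelled atoms, C7-C2 forms and C7-C5 breaks, while C2-N1 drops to a single bond and C5-C2 rises to a double bond. The reactant is a single molecule built on a four-membered ring of one nitrogen and three carbons, and the ring nitrogen carries a methyl group. C5 is the ring carbon that bears no hydrogen: it is bound to the ring nitrogen, to C7, to a methyl group and to C2. C7 is a methylene carbon, joined on its other side to a second ring methylene that leads back to the nitrogen. C2 stands outside the ring, bears no hydrogen and has a formal negative charge. It is doubly bound to N1, which bears two hydrogens and a formal positive charge. The product has a five-membered ring in which C2 is the new member, placed between C7 and C5. C2 now bears an uncharged amino group, N1, and the new double bond to C5 lies within the ring, with both formal charges gone. Electronic energies in the gas phase, barriers from the minimum at the reactant end of the path; both levels on geometries from B3LYP-D3(BJ)/def2-SVP. From M06-2X/def2-TZVP to ωB97M-V/def2-TZVP this step's barrier goes from 29.8 kcal/mol to 30.5 kcal/mol: by +0.7 kcal/mol. That move has a median of +2.1 kcal/mol in its class (137 steps computed alike) and runs from +1.2 kcal/mol to +2.8 kcal/mol in eight of ten: this step lies under the lower end of that span. An estimate for a next step of the class computed alike: its barrier at M06-2X/def2-TZVP and the class's median on top, 0.9 kcal/mol either way, for the barrier at ωB97M-V/def2-TZVP; eight of ten or more of the counted steps bear that out. Left as it stands, this step's 29.8 kcal/mol at M06-2X/def2-TZVP lies 0.7 kcal/mol from its barrier at ωB97M-V/def2-TZVP; the sum with the median, 31.9 kcal/mol, is 1.4 kcal/mol off, outside the allowance; on this step the median added makes the miss larger, not smaller. This step is itself among the 137 steps counted.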